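`[H]/[N:5]=[CH:4]\CN.O=[CH:9]O`

What barrier belongs to the making of C4-H9 and N5-C9 and the breaking of C9-H9 in `[H]/[N:5]=[CH:4]\CN.O=[CH:9]O>>NC[CH2:4][NH:5][C:9](=O)O`? A carbon-hydrogen bond forms, a carbon-nitrogen bond forms, a carbon-hydrogen bond breaks and a carbon-nitrogen double bond becomes a single bond: this pattern the step shares with the other members of its class, steps that start from two molecules, all from a public data set, all recomputed alike. Membership goes by the changing bonds and by which of them share an atom, not by what else the molecules bear; the largest member has 9 non-hydrogen atoms. The imine `[H]/[N:5]=[CH:4]\CN` is open-chain and neutral as drawn. Its carbon C4 carries one hydrogen and an aminomethyl group, a methylene carbon with a primary amino group on it, and stands double-bonded to N5, which carries one hydrogen. Formic acid, `O=[CH:9]O`, brings C9, which bears the hydrogen H9, a carbonyl oxygen and a hydroxyl group. H9 passes from C9 to C4, N5 takes C9 as a new neighbour, and C4-N5 drops to a single bond. At the saddle point C4, N5, C9 and H9 form a ring of four atoms. The product `NC[CH2:4][NH:5][C:9](=O)O` is a carbamic acid. Its new bonds are C4-H9 and N5-C9: C4 is now a methylene carbon bearing two hydrogens, the aminomethyl group and N5; N5 bears its hydrogen, C4 and C9; and C9 bears N5, the carbonyl oxygen and the hydroxyl group. The geometries come from B3LYP-D3(BJ)/def2-SVP; the barriers, electronic energies in the gas phase, count from the separated molecules. From B3LYP-D3(BJ)/def2-SVP to ωB97M-V/def2-TZVP this step's barrier goes from 61.6 kcal/mol to 65.9 kcal/mol: by +4.3 kcal/mol. Of its class 32 steps are computed alike: for them that move has a median of +4.4 kcal/mol, and eight of ten lie between +3.1 kcal/mol and +6.6 kcal/mol: this step lies inside that span. A next step of this class computed alike: its barrier at B3LYP-D3(BJ)/def2-SVP plus the class's median, give or take 2.2 kcal/mol, is what to expect at ωB97M-V/def2-TZVP: it held in eight of ten or more of these steps. If nothing is added, this step's barrier at B3LYP-D3(BJ)/def2-SVP is 4.3 kcal/mol off the one at ωB97M-V/def2-TZVP; with the median added the sum reads 66.0 kcal/mol and misses by 0.1 kcal/mol: within the allowance. This step is one of the 32 steps counted.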